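In `C[C:2](C)=[N+:7]=[N-:6].Fc1ccc([C:8](c2ccccc2)=[S:1])cc1>>C[C:2]1(C)[N:7]=[N:6][C@:8](c2ccccc2)(c2ccc(F)cc2)[S:1]1`, C2-S1 forms, N6-C8 forms, C2-N7 drops to a single bond and S1-C8 drops to a single bond. As drawn, from left to right, this step is a 1,3-dipolar cycloaddition of a diazo compound to a thiocarbonyl group. The other way round in which these two partners could join is not computed here, so this calculation says nothing on which way round is preferred.

Left side, the diazo partner: a chain of three atoms, C2, N7, N6. C2 carries two methyl groups and a double bond to N7. N7 carries the formal plus charge, and N6, at the open end of the chain, carries the formal minus charge.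

Left side, the other partner: a thioketone. C8 holds S1 by a double bond and carries two aryl groups, a plain phenyl ring and a phenyl ring with fluorine para to C8. S1 is the terminal atom here, bonded to C8 alone.

Right side: one neutral molecule that holds every atom of both partners, with no formal charge anywhere. Its new ring has five members: two carbons, two nitrogens and one sulfur. Going round, the order is C2, N7, N6, C8, S1, and back to C2. The two nitrogens stand next to each other, joined by a double bond. C2 and C8 each have four single bonds, and S1 has two. The four groups on C8 all differ, and the drawing gives C8 one definite configuration. C2, with its two identical methyl groups, is no stereocentre.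

Reaction energies are differences between the separate, relaxed molecules of the two sides; the two levels differ in how the energy is computed, not in the structures: the geometries are those of B3LYP-D3(BJ)/def2-SVP; electronic energies in the gas phase are used throughout. The reaction energy of this step is -26.9 kcal/mol at B3LYP-D3(BJ)/def2-SVP, -23.6 kcal/mol at B3LYP-D3(BJ)/def2-TZVP; the shift is +3.3 kcal/mol. Within the class, over 71 counted steps, the median shift is +3.5 kcal/mol, with eight of ten between +2.7 kcal/mol and +4.6 kcal/mol; this step, not one of those counted, lies inside that span. As to a further step of the class, the reaction energy at B3LYP-D3(BJ)/def2-TZVP is estimated as the one at B3LYP-D3(BJ)/def2-SVP plus 3.5 kcal/mol; 1.1 kcal/mol is the margin, that span's farthest reach from its median; what the margin covers is the shift's spread among the counted steps, not the error of either level. Applied to this step, the rule turns -26.9 kcal/mol into -23.4 kcal/mol (plus 3.5 kcal/mol); the calculation at B3LYP-D3(BJ)/def2-TZVP has -23.6 kcal/mol; the two values lie 0.2 kcal/mol apart, inside the margin. For steps much like this one the more reliable ωB97M-V/def2-TZVP puts the reaction energy about 10 kcal/mol lower than B3LYP-D3(BJ)/def2-TZVP does, which would make it about -34 kcal/mol for this step.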